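The drawing to start from is `O=[C:8]=[C:9](Cl)Cl.CC[C:2]#[C:1]Cl>>CC[C:2]1=[C:1](Cl)[C:8](=O)[C:9]1(Cl)Cl`. In the ketene `O=[C:8]=[C:9](Cl)Cl`, C8 carries the oxygen through a double bond and is doubly bonded to C9 as well, and C9 carries two chlorines. In the alkyne `CC[C:2]#[C:1]Cl`, C1 carries one chlorine, C2 carries an ethyl group, and the two carbons share a triple bond. The chlorine on C1 and the ethyl group on C2 make the two alkyne carbons different, and the two ketene carbons differ as well, so the drawing pairs C8 with C1 and C9 with C2. The product `CCC1=C(Cl)C(=O)C1(Cl)Cl` holds a four-membered ring with a carbonyl group and a carbon bearing two chlorines.

The step drawn here, read from left to right, is a [2+2] cycloaddition of a ketene with an alkyne to a cyclobutenone.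

Two bonds form, each reaching across from one molecule to the other: C8-C1 joins the carbonyl carbon to the chlorine-bearing carbon, and C9-C2 joins the dichlorinated carbon to the ethyl-bearing carbon. C9-C8 drops to a single bond, and C1-C2, a triple bond on the left, stands as a double bond on the right. C8 keeps its oxygen, C9 keeps both chlorines, C1 keeps its chlorine and C2 keeps its ethyl group.

What follows is electronic energy at B3LYP-D3(BJ)/def2-SVP in the gas phase, with each barrier counted from the complex of the two partners, wherever nothing else is named. The charges are IAO charges and the bond orders are of Wiberg's kind, in the IAO basis. The atoms to watch are C8 and C1, with C9 and C2 beside them. Once 2% of the stretch of the path in which the bonds change lies behind, the electronic energy at B3LYP-D3(BJ)/def2-SVP in the gas phase has come to 10.7 kcal/mol above the complex of the two partners; C9-C2 measures 2.95 Å (bond order 0.01), C8-C1 measures 2.34 Å (0.11).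

Where does the transition state lie? The transition state comes at 14% of the stretch of the path in which the bonds change. Early or late is judged here by the bond orders: on average the two forming bonds have come 25% of their way at the transition state (early under 40%, late over 60%), which makes it early; the place on the way, in per cent of the stretch, is a second measure.

How high does the path go? The calculation puts the transition state at a 16.3 kcal/mol barrier at B3LYP-D3(BJ)/def2-SVP in the gas phase, in electronic energy, above the complex of the two partners, with a 19.3 kcal/mol barrier at ωB97M-V/def2-TZVP//B3LYP-D3(BJ)/def2-SVP in the gas phase, in electronic energy, above the complex of the two partners beside it.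

Do C8-C1 and C9-C2 change together or one after the other? Along the path C8-C1 changes before C9-C2. C8-C1 is half changed at 16% of the stretch of the path in which the bonds change, and C9-C2 is half changed at 73% of that stretch. The path runs in two stages through a single transition state, with no minimum between them.

Which of the two has come further at the transition state? C8-C1 is further along than C9-C2 at the transition state.

Now look at C9-C2, at the carbon with the two chlorines. Once 50% of the stretch of the path in which the bonds change lies behind, the electronic energy at B3LYP-D3(BJ)/def2-SVP in the gas phase has come to 11.2 kcal/mol above the complex of the two partners; C9-C2 measures 2.63 Å (bond order 0.28), C8-C1 measures 1.54 Å (0.83). The point at 50% of that stretch is not the path's end: its energy stands 70.5 kcal/mol above the minimum at the product end of the path. The step as drawn comes to a -59.3 kcal/mol reaction energy at B3LYP-D3(BJ)/def2-SVP in the gas phase, in electronic energy, between the minima at the two ends of the path.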